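`C[C:7]1=[C:2](F)[N:3](C)[C:9](=[O:4])[C:8]1=O`

Which bonds have to be made and broken, and what becomes of N3-C9 and C9-C8, in `C[C:7]1=[C:2](F)[N:3](C)[C:9](=[O:4])[C:8]1=O>>C[C:7](/[C:2](F)=[N:3]/C)=[C:8]=O.[C-:9]#[O+:4]`?

The step drawn here, read from left to right, is a loss of carbon monoxide from a pyrrole-2,3-dione to an imidoylketene.

What is the reactant? The molecule `C[C:7]1=[C:2](F)[N:3](C)[C:9](=[O:4])[C:8]1=O` is a five-membered ring with one nitrogen. N3 carries a methyl group and is bonded to C2 and C9. C2 carries the fluorine and a double bond to C7, and C7 carries a methyl group. C8 and C9 are neighbouring carbonyl carbons, with O4 as the oxygen on C9.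

Which bonds are cut? Two bonds break, N3-C9 and C9-C8, and C9 leaves the ring with O4 as `[C-]#[O+]`. No bond forms between atoms that stood apart.

What happens to the bonds between atoms that stay joined? As drawn, N3-C2 rises to a double bond, C8-C7 rises to a double bond, C7-C2 drops to a single bond, and C9-O4 rises to a triple bond.

What does the open chain look like? In `C/[N:3]=[C:2](\F)[C:7](C)=[C:8]=O`, the labelled atoms run N3, C2, C7, C8, and C8, with its two double bonds, is the ketene carbon.

As its zero a barrier has the reactant at its lowest located minimum; the structures are the gas-phase ones throughout, and a solvent model is laid on them in single-point calculations; the level is B3LYP-D3(BJ)/def2-SVP throughout, and the kind of energy is electronic. The barrier of this step is 40.6 kcal/mol in the gas phase, 43.2 kcal/mol in a conductor-like polarizable continuum model of toluene, and the shift is +2.6 kcal/mol. Taking the 245 counted steps of the class together, the median shift of the barrier is +2.8 kcal/mol; eight of ten lie between +2.1 kcal/mol and +3.2 kcal/mol; this step is one of the counted; it lies within that span. If a further step of this class is in question, add 2.8 kcal/mol to its barrier in the gas phase to estimate the one in the conductor-like model of toluene, plus or minus 0.7 kcal/mol, the farthest that the span runs from its median; the margin takes up the spread of the shift: how near a continuum model comes to a real solvent is another matter. Worked through for this step, 40.6 kcal/mol plus 2.8 kcal/mol equals 43.4 kcal/mol, and the calculation in the conductor-like model of toluene has 43.2 kcal/mol, so that 0.2 kcal/mol lies between the two, inside the margin; with nothing added the gap would be 2.6 kcal/mol.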